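`COC[C:9]1=[CH:5][C@H:4](c2ccccc2)[S:3](=O)(=O)[CH2:7]1>>COC[C:9](/[CH:5]=[CH:4]\c1ccccc1)=[CH2:7].O=[S:3]=O`

`O=C(C(F)(F)F)[C:9]1=[CH:5][C@H:4](c2ccccc2)[S:3](=O)(=O)[CH2:7]1>>O=C(C(F)(F)F)[C:9](/[CH:5]=[CH:4]\c1ccccc1)=[CH2:7].O=[S:3]=O`

The two reactions shown share their class: either one, taken from left to right as drawn, is a cheletropic loss of sulfur dioxide from a 3-sulfolene to a diene.

Both reactions have one molecule on the left-hand side and two on the right-hand side, and the reacting atoms carry the same labels in each. The left-hand molecule is a five-membered ring of S3, C4, C5, C9 and C7, with two oxygen atoms on the sulfur, a phenyl ring and a hydrogen on the stereocentre C4, and a methylene at C7. On the right-hand side stand sulfur dioxide and an open-chain diene, in which C7 is a methylene end and C4 is the end that carries the phenyl ring. Two bonds are gone on that side, C4-S3 and C7-S3, both of them from the sulfur, and no bond joins two atoms that were unbonded on the left. Along the carbon chain, C4-C5 rises to a double bond, C9-C7 rises to a double bond, and C5-C9 drops to a single bond. C4 is no longer a stereocentre; the double bond there is drawn cis, with the phenyl ring and C9 on one side of it. The one group that differs is the substituent on C9: the methoxymethyl member has a methoxymethyl group there, joined through its methylene carbon, and the trifluoroacetyl member has a trifluoroacetyl group, joined through its carbonyl carbon. On both sides of each reaction the group sits on C9, the atom shared by C5-C9 and C9-C7. C9 has no bond to S3 on the left-hand side; its neighbour C7 has one.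

Both reaction energies are defined alike: the difference between the separate, relaxed molecules of the two sides, with the left-hand side subtracted; what is compared throughout is the electronic reaction energy at B3LYP-D3(BJ)/def2-SVP; which member has the lower, that is the more negative, reaction energy is said only for differences above 1.0 kcal/mol; the structures of reactants and products were optimised once, in the gas phase, and both media use them.

The reaction energies in the gas phase are 13.5 kcal/mol (the methoxymethyl member) and 11.5 kcal/mol (the trifluoroacetyl member); the trifluoroacetyl member's reaction energy is the lower of the two, by 2.0 kcal/mol.

For the reaction energy in a conductor-like polarizable continuum model of toluene the calculation returns 15.1 kcal/mol for the methoxymethyl member and 13.2 kcal/mol for the trifluoroacetyl member; the difference comes to 1.9 kcal/mol, and the lower value belongs to the trifluoroacetyl member.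

The difference, the trifluoroacetyl member's reaction energy less the methoxymethyl member's, is what a formal exchange would cost or give: the trifluoroacetyl member's reaction forwards together with the methoxymethyl member's backwards.

Between the gas phase and the conductor-like model of toluene the shifts in reaction energy are +1.6 kcal/mol for the methoxymethyl member, +1.7 kcal/mol for the trifluoroacetyl member; that takes the difference from -2.0 kcal/mol to -1.9 kcal/mol: a change of 0.1 kcal/mol.

For this class the count runs over 365 pairs, which draw on 285 reactions: a pair's difference changes by a median of 0.2 kcal/mol, against 1.7 kcal/mol for a reaction energy alone, both as sizes; in eight pairs out of ten the change is 0.5 kcal/mol or less; a lower member is named in the gas phase in 269 pairs; in the conductor-like model of toluene that member stays lower in 262, gives way in none, and the call is too close in 7; this pair is part of that count.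

If a further pair from the class is to be judged, the difference in the gas phase serves as the estimate in the conductor-like model of toluene, to within 0.5 kcal/mol eight times out of ten; the lower member stays the lower in 262 of 269 pairs that can be ranked; for a single reaction energy the median shift is 1.7 kcal/mol, two times the difference's 0.2 kcal/mol or more; the counts compare one setting with the other and give no verdict on the continuum model.

In this pair the difference changes by 0.1 kcal/mol, within the rule's 0.5 kcal/mol; and the trifluoroacetyl member keeps the lower reaction energy from the gas phase to the conductor-like model of toluene.

How often such an estimate holds was counted on some computed cases of the class; for further cases it may hold less often.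

B3LYP-D3(BJ)/def2-SVP puts the gas-phase reaction energies too low: on the same geometries ωB97M-V/def2-TZVP gives +21.2 kcal/mol for the methoxymethyl member and +19.0 kcal/mol for the trifluoroacetyl member.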